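Here is the problem as it is set. Take the rearrangement `C=N[C:4](=[O:1])[CH:8](O)[CH:7]=C>>C=N[C:4]1([CH:7]=C)[O:1][CH:8]1O`. How high is the barrier above the reactant, and which of the two forming bonds, C4-C7 or C8-O1, is further along at the transition state? Give the answer in this convention. The saddle point and the energies are the RGD1 data set's: electronic energies at B3LYP-D3/TZVP in the gas phase, each side as the set optimised it. The set assigned the saddle point to this reaction with a trained classifier and reports no path followed from it at a DFT level. Bond orders (Wiberg, IAO basis) and IAO charges are ours, at B3LYP-D3(BJ)/def2-SVP on the set's geometries.

Now look at the structures with me. In the reactant the vinyl carbon C7 is bonded to C8, the carbon that bears the hydroxyl group, and C4 is double-bonded to O1. In the product C7 is bonded to C4, and C4, O1 and C8 make a three-membered ring. What has to change? C8-C7 breaks, C4-C7 forms, C8-O1 forms, and C4-O1 drops to a single bond. The four reacting atoms make a ring of four at the saddle point.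

What would you guess with no computer at hand? The forecaster reasoned that three bonds change in one cyclic array on a carbonyl group with no acid or base to help. It reasoned that the small ring is built against thermodynamics, so a large barrier was expected. The forecaster pictured C7 bridging its old and new partners, with the breaking bond stretched. It thought that O1 would have swung round toward C8, with the new carbon-oxygen bond partly made.

How high is the climb? The calculation gives a 72.3 kcal/mol barrier above the reactant. On that height: the blind forecast of 58.0 kcal/mol for the barrier came out 14.3 kcal/mol too low. For the balance of the two sides the calculation gives a 25.8 kcal/mol reaction energy. The way back has a 46.5 kcal/mol reverse barrier above the product.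

Where do the atoms stand? The calculation puts C4-C7 at 1.61 Å and C8-O1 at 2.30 Å and C8-C7 at 2.19 Å at the transition state. On the breaking bond: the forecast of 2.05 Å for C8-C7 came out 0.14 Å too short, which counts as a hit. On the ring-closing bond: the forecast of 1.98 Å for C8-O1 came out 0.32 Å too short. How far has each forming bond come? By the calculated bond orders, C4-C7 stands at 76% of its change in bond order, and C8-O1 stands at 17% of its change in bond order.

In short: a barrier of 72.3 kcal/mol above the reactant at B3LYP-D3/TZVP; C4-C7 further along than C8-O1 at the transition state.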